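Two bonds have to be made and none broken in this reaction: `Fc1c(F)c(F)c([N:2]=[N+:3]=[N-:1])c(F)c1F.CCS(=O)(=O)[C:6]#[N:5]>>CCS(=O)(=O)[c:6]1[n:2](-c2c(F)c(F)c(F)c(F)c2F)[n:3][n:1][n:5]1`. The two are N2-C6 and N1-N5. As drawn, from left to right, this step is a 1,3-dipolar cycloaddition of an organic azide to a cyano group.

Take the azide. Its chain of three nitrogens hangs off a benzene ring, and the five other ring carbons each carry a fluorine. N2 is the nitrogen joined to that ring, N3 is the middle one with the formal positive charge, and N1 is the far end with the formal negative charge. The second molecule has a cyano group, C6 triple-bonded to N5, and C6 also carries the sulfur of an ethylsulfonyl group.

Now read the right-hand side. N2 is bonded to C6, and N1 is bonded to N5. Going round the new ring from C6, one meets N2, N3, N1 and N5, and then C6 again. The drawn product has a five-membered ring of four nitrogens and one carbon. The ethyl group, the sulfur with its two oxygens and the fluorines all stay where they were. Both C6-N5 and N3-N1 remain as ring bonds in the drawing.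

What I want from the calculation is the height of the barrier and its place along the path. Energies are given in electronic energy at B3LYP-D3(BJ)/def2-SVP in the gas phase and a barrier is counted from the complex of the two partners, unless something else is named. Also, the charges are IAO charges and the bond orders are of Wiberg's kind, in the IAO basis.

Where do N2, C6, N1 and N5 stand a stretch into the path? Once 25% of the stretch of the path in which the bonds change lies behind, the electronic energy at B3LYP-D3(BJ)/def2-SVP in the gas phase has come to 16.5 kcal/mol above the complex of the two partners; N2-C6 measures 2.08 Å (bond order 0.22), N1-N5 measures 2.42 Å (0.12).

Where does the transition state lie? The transition state is reached at 41% of the stretch of the path in which the bonds change.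

How high is it? The calculation gives a barrier that comes to 19.7 kcal/mol in electronic energy above the complex of the two partners at B3LYP-D3(BJ)/def2-SVP in the gas phase. Right beside it stands a barrier that comes to 22.8 kcal/mol in electronic energy above the complex of the two partners at ωB97M-V/def2-TZVP//B3LYP-D3(BJ)/def2-SVP in the gas phase.

How far have the bonds got at that top? Judged by how far the bond changes have come at the transition state, 28% on average (under 40% early, over 60% late), the transition state is early; the per cent of the stretch says where it lies on the way, which is another measure. The path runs in one stage.

What do N2-C6 and N1-N5 look like once the top lies behind? Once 99% of the stretch of the path in which the bonds change lies behind, the electronic energy at B3LYP-D3(BJ)/def2-SVP in the gas phase has come to 17.5 kcal/mol below the complex of the two partners; N2-C6 measures 1.38 Å (bond order 1.18), N1-N5 measures 1.44 Å (1.17).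

The point at 99% of that stretch is not the path's end: its energy stands 7.3 kcal/mol above the minimum at the product end of the path. The step as a whole has a reaction energy that comes to -24.8 kcal/mol in electronic energy between the minima at the two ends of the path at B3LYP-D3(BJ)/def2-SVP in the gas phase.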